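`[Pd+:2]<-1(<-[P:3](C(C)C)(C(C)C)CC[P:1]1(C(C)C)C(C)C)[C@H:6]([CH2:5]c1c(c2NC(/C(c2cc1)=C1/C(NC(S1)=S)=O)=O)C)C(OC)=O`

On both sides of this step P1 and P3 stay on Pd2, the ester stays on C6, and the aryl ring on C5 keeps its distant lactam and thioxo-thiazolidinone portion untouched. The step reads: `[Pd+:2]<-1(<-[P:3](C(C)C)(C(C)C)CC[P:1]1(C(C)C)C(C)C)[C@H:6]([CH2:5]c1c(c2NC(/C(c2cc1)=C1/C(NC(S1)=S)=O)=O)C)C(OC)=O>>[PdH+:2]<-1<-2(<-[CH:6](=[CH:5]1c1c(C)c3NC(/C(=C4/C(=O)NC(S4)=S)c3cc1)=O)C(=O)OC)<-[P:1](CC[P:3]2(C(C)C)C(C)C)(C(C)C)C(C)C`. As drawn, the step is a beta-hydride elimination at cationic palladium. Go round Pd2 in the drawing and the start shows P1, P3 and C6, a carbon that also carries the ester. At the start Pd2 holds bis(diisopropylphosphino)ethane. OrbMol v2 (a neural network potential) yielded both geometries and energies. At the start H5 and C5 are held by Pd2 in an agostic contact, which the drawing omits. At the end, Pd2 carries P1, P3, the former H5 and the side-on alkene made of C5 and C6. As drawn, Pd2-H5 forms, and C5-H5 breaks; C5 joins Pd2 as part of the bound alkene. On Pd2, C6 lies opposite P3 at the start and the former H5 opposite P1 at the end, and no rearranged form was computed. At the end the two groups on the bound alkene stand on opposite sides of the double bond. The complex holds one positive charge in all, and no counterion was included. This is one step of the cycle, from a complex treated as formed. The forecaster had the structures, the kind of step and a remark on the starting form to go on, and no number.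

The forecaster took the start for a tightly bound agostic cation, with H5 already on the metal and C5-H5 stretched, and it reasoned that most of the cost had been paid. It saw only a short slide of H5 from C5 onto Pd2 inside the little ring, while the bond between C5 and C6 gained double-bond character. It judged that an electrophilic cationic palladium, held rigid by the chelating diphosphine, needed no ligand to leave, and this pointed to a small barrier. It then added a little for H5 ending opposite P1, a strong donor, for the isopropyl groups pressing on the growing alkene with its ester and aryl group, and for an electron-poor alkene that gave the metal a thin donor bond. It counted the electron-rich phosphines and the aryl group on C5 as mild help, and it set aside the remote oxindole and thioxo-thiazolidinone portion. It placed the saddle point fairly late, with Pd2-H5 almost a full hydride bond and C5-H5 well stretched.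

Take the moving hydrogen first. C5-H5 is 1.20 Å before the step and 1.70 Å in the transition state, and the guess of 1.50 Å for C5-H5 in the transition structure ended up 0.20 Å too short. At the transition state Pd2-H5 is 1.59 Å, after the step 1.57 Å, and the guess for Pd2-H5 in the transition structure, 1.61 Å, was 0.02 Å too long. Now the carbon frame. Pd2-C5 is 2.30 Å before the step and 2.27 Å at the saddle point. Before the step Pd2-C6 is 2.07 Å, at the transition state 2.17 Å, after the step 2.29 Å. Before the step C6-C5 is 1.49 Å, at the saddle point 1.41 Å, after the step 1.36 Å. The two phosphorus atoms complete the picture. Before the step Pd2-P1 is 2.27 Å, at the transition state 2.34 Å, after the step 2.38 Å, and before the step Pd2-P3 is 2.32 Å, at the transition state 2.28 Å, after the step 2.24 Å.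

Now for the energies. OrbMol v2 aims to copy ωB97M-V/def2-TZVPD; a small network taught at that level on similar steps corrected its electronic energies. Zero-point energy is left out of the electronic energies, and a hydrogen moves in this step. Gas-phase electronic energy is meant, counted from the starting form, except where stated. The path from C5-H5 to Pd2-H5 crosses a 4.4 kcal/mol barrier in electronic energy. The path started from one initial conformer. On the barrier in electronic energy the forecaster named 5.5 kcal/mol, which is 1.1 kcal/mol too high. The free energy view gives 4.0 kcal/mol as the free energy of activation at 298 K and one atmosphere (Grimme's treatment of low modes). Thermal terms stem from the potential without the correction. The end minus the start is -0.1 kcal/mol in electronic energy, too little to call one the lower. The free energy of the step at 298 K comes to 1.2 kcal/mol.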